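The bonds to be made and broken are those of the labelled reaction `C[S@:2](=[O:9])[C:3]1(CC#N)CCCC[CH2:5]1>>C[S:2][OH:9].N#CC[C:3]1=[CH:5]CCCC1`. As drawn, from left to right, this step is a sulfoxide syn elimination. One bond forms, H5-O9, and two break, H5-C5 and C3-S2. The reactant is a six-membered carbon ring carrying a methylsulfinyl group on C3: S2 bears a methyl group, the oxygen O9 and the ring carbon C3, and it is drawn as a stereocentre with one defined configuration. C3 also carries a cyanomethyl group and has no hydrogen. Its ring neighbour C5 is a methylene carbon, and H5 is one of its two hydrogens. H5 passes from C5 to O9, and S2 leaves the ring with its methyl group and O9. Two molecules result. One is methanesulfenic acid, in which O9 holds the former H5 and the sulfur-oxygen link is drawn single where the reactant has it double. The other is a cyclohexene, in which C5-C3 rises to a double bond and C5 has one hydrogen. A barrier is counted from the reactant at its lowest located minimum; one level serves throughout, B3LYP-D3(BJ)/def2-SVP, and the energies are electronic; nothing was optimised in a solvent model: the gas-phase geometries are kept, and the energy in such a model is computed on them as they are. For this step a barrier of 26.4 kcal/mol in the gas phase stands beside one of 27.3 kcal/mol in a conductor-like polarizable continuum model of toluene: a change of +0.9 kcal/mol. Looking at all 127 counted steps of this class, this change of medium moves the barrier by +1.1 kcal/mol in the median; +0.4 kcal/mol to +1.6 kcal/mol covers eight of ten steps; this step, itself not counted, lies within that span. Turning to a further step of this class, add 1.1 kcal/mol to the value in the gas phase, and the result estimates that step's barrier in the conductor-like model of toluene, the margin being 0.7 kcal/mol, the farthest that the span runs from its median; the margin is as wide as the shift scatters in the class and says nothing of a model's accuracy; more than half of the median shift is margin here (0.7 kcal/mol of 1.1 kcal/mol): the direction carries to a further step, the size much less so. On the present step 26.4 kcal/mol plus 1.1 kcal/mol comes out at 27.5 kcal/mol, beside 27.3 kcal/mol computed in the conductor-like model of toluene; the two lie 0.2 kcal/mol apart, inside the margin; had nothing been added, 0.9 kcal/mol would lie between the two. With the geometries unchanged, a better level, ωB97M-V/def2-TZVP, gives this step a gas-phase barrier of 38.1 kcal/mol.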